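`O=[C:2]1[CH2:9]C[C@@H:7]1[CH3:8]`

The reactant is a four-membered ring ketone with a methyl group on the ring. In it the carbonyl carbon C2 is bonded to two ring carbons, C7 and the methylene C9. C7 carries the methyl carbon C8 and the hydrogen H7. A further, unlabelled methylene links C9 to C7.

The step as drawn is `O=[C:2]1[CH2:9]C[C@@H:7]1[CH3:8]>>[CH4:8].O=[C:2]=[C:7]1C[CH2:9]1`. On the right stand methane and a three-membered ring with an exocyclic ketene unit. Two bonds form, C8-H7 and C7-C9. Three bonds break: C7-H7, C9-C2 and C8-C7. C7-C2 rises to a double bond.

From these changes one would expect a forced loss of an alkane from a saturated carbon, outside any normal pericyclic pattern. The forecaster reasoned that the barrier would come close to the cost of breaking a carbon-carbon bond outright. It pictured the methyl group and H7 leaving C7 together, with C8-H7 forming as the methane fragment separated. C9 should migrate only once C7 had turned electron-poor, and that shift should break C9-C2 in a later stage. The forecaster expected two stages on the path around a single transition state. It expected that transition state to be late, because the costly cleavages at C7 should already be advanced there while the ketene formation would still lie ahead.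

Now the energies. Unless something else is named, an energy here is an electronic energy at B3LYP-D3(BJ)/def2-SVP in the gas phase, and a barrier is counted from the minimum at the reactant end of the path.

How high is the barrier? The calculation gives a barrier of 87.5 kcal/mol in electronic energy above the minimum at the reactant end of the path at B3LYP-D3(BJ)/def2-SVP in the gas phase. Beside it stands a barrier of 90.5 kcal/mol in electronic energy above the minimum at the reactant end of the path at ωB97M-V/def2-TZVP//B3LYP-D3(BJ)/def2-SVP in the gas phase. The blind forecast of 98.0 kcal/mol for the barrier in electronic energy above the minimum at the reactant end of the path at B3LYP-D3(BJ)/def2-SVP in the gas phase was 10.5 kcal/mol too high.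

Then the bonds. Bond orders are Wiberg bond orders in the IAO basis.

Where on the path does the transition state lie? The transition state lies at 24% of the stretch of the path in which the bonds change. The blind forecast that the transition state would be late does not hold: judged by how far the bond changes have come, the transition state is central.

Do the bonds change together or one after the other? The forecast that C8-H7 would change before C9-C2 along the path holds: along the path C8-H7 changes before C9-C2. In figures, C8-H7 is half changed at 21% of the stretch of the path in which the bonds change, and C9-C2 is half changed at 48% of that stretch.

How many stages does the path show? The blind forecast that the path would run in two stages does not hold: the path runs in one stage.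

The atom to watch is C7, with its bonds to H7, C8 and C9. 50% into the stretch of the path in which the bonds change, the electronic energy at B3LYP-D3(BJ)/def2-SVP in the gas phase stands at 75.3 kcal/mol above the minimum at the reactant end of the path; C8-H7 is 1.10 Å long (bond order 0.92), C7-C9 is 1.75 Å long (0.50), C7-H7 is 1.88 Å long (0.05), C9-C2 is 1.78 Å long (0.46), C8-C7 is 2.56 Å long (0.04).

Then the bond to watch is C9-C2. 98% into that stretch the energy stands at 49.3 kcal/mol; C8-H7 is 1.10 Å long (bond order 0.97), C7-C9 is 1.55 Å long (0.79), C7-H7 is 2.58 Å long (0.00), C9-C2 is 2.25 Å long (0.13), C8-C7 is 3.06 Å long (0.00).

At 98% of that stretch the path is not yet at its end: the energy there lies 13.5 kcal/mol above the minimum at the product end of the path. The step carries a reaction energy of 35.8 kcal/mol in electronic energy between the minima at the two ends of the path at B3LYP-D3(BJ)/def2-SVP in the gas phase.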